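Take the step `O=C[C:9]1([CH:8]=O)[CH2:1][CH2:3]1>>[CH2:1]=[CH2:3].O=C[CH:9]=[C:8]=O` and name the bonds: C9-H8 forms, and C8-H8, C9-C1 and C9-C3 break. Where do you find these atoms? C9 is the ring carbon of the three-membered ring in `O=C[C:9]1([CH:8]=O)[CH2:1][CH2:3]1`, the one that carries both aldehyde groups, and C1 and C3 are the two methylene carbons of that ring. C8 is the carbonyl carbon of one aldehyde group, and H8 is the hydrogen on it. Which atom takes that hydrogen? C9 does, so H8 has to pass from C8 to its neighbour. And what becomes of the ring? C9-C1 and C9-C3 are lost, C1-C3 rises to a double bond, and `C=C` leaves. C9-C8 rises to a double bond as well, which gives `O=[C:8]=[CH:9]C=O`, with the second aldehyde group still in place on C9. One molecule goes in, two come out.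

This step has one saddle point. That saddle point and the minima on both sides were optimised at B3LYP-D3(BJ)/def2-SVP in gas phase, and each other level you meet here is a single point on those geometries. The level is B3LYP-D3(BJ)/def2-SVP in the gas phase and the energies are given in electronic energy, unless something else is named; a barrier is counted from the minimum at the reactant end of the path. So what do you ask now? What does each change of level do to the barrier? And how high is the barrier at each level?

Take the shifts in turn. Look at the names of the levels, and begin with the dispersion term, the one thing that separates the first two names. At B3LYP-D3(BJ)/def2-SVP, in electronic energy, the D3(BJ) dispersion term moves the barrier, counted from the minimum at the reactant end of the path, by 0.1 kcal/mol, which counts as about the same. Now take the third name, where functional and basis set both differ. In electronic energy in the gas phase, the change from B3LYP-D3(BJ)/def2-SVP to ωB97M-V/def2-TZVP//B3LYP-D3(BJ)/def2-SVP raises the barrier, counted from the minimum at the reactant end of the path, by 4.8 kcal/mol.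

And the barriers themselves? For the saddle point as optimised, the calculation gives a barrier in electronic energy above the minimum at the reactant end of the path at B3LYP-D3(BJ)/def2-SVP in the gas phase that comes to 76.8 kcal/mol. Next in line stands a barrier in electronic energy above the minimum at the reactant end of the path at B3LYP/def2-SVP//B3LYP-D3(BJ)/def2-SVP in the gas phase that comes to 76.9 kcal/mol. The third entry is a barrier in electronic energy above the minimum at the reactant end of the path at ωB97M-V/def2-TZVP//B3LYP-D3(BJ)/def2-SVP in the gas phase that comes to 81.7 kcal/mol.

Now turn to the two ends of the path: what separates them? The computed values start with a reaction energy of 15.4 kcal/mol in electronic energy between the minima at the two ends of the path at B3LYP-D3(BJ)/def2-SVP in the gas phase. Then comes a reaction energy of 13.8 kcal/mol in electronic energy between the minima at the two ends of the path at B3LYP/def2-SVP//B3LYP-D3(BJ)/def2-SVP in the gas phase. The third entry is a reaction energy of 16.9 kcal/mol in electronic energy between the minima at the two ends of the path at ωB97M-V/def2-TZVP//B3LYP-D3(BJ)/def2-SVP in the gas phase.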